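What sits on the atoms that react? In the reaction as drawn, `CC(=O)[N-:2][N+:1](C)=[CH2:7].C[C:3](C#N)=[CH2:8]>>CC(=O)[N:2]1[N:1](C)[CH2:7][CH2:8][C@:3]1(C)C#N`, N2 carries an acetyl group and a formal negative charge, and its neighbour N1 carries a methyl group and a formal positive charge. A double bond joins N1 to C7, a methylene end with two hydrogens. In the second molecule, C3 bears a methyl group and a cyano group, and a double bond joins it to C8, which is also a methylene end.

The step drawn here, read from left to right, is a 1,3-dipolar cycloaddition of an azomethine imine to an alkene.

Which atoms of the two molecules meet? C7, the methylene end of the azomethine imine, meets C8, the methylene end of the alkene. N2, the nitrogen with the acetyl group, meets C3, the carbon with the methyl and cyano groups.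

Which bonds change? Two bonds form: C7-C8 and N2-C3. C7-N1 drops to a single bond, and C8-C3 drops to a single bond. The nitrogen-nitrogen bond is drawn single on both sides, and the acetyl group, the cyano group and the methyl groups on N1 and C3 stand unchanged in the drawing.

What is new in the product, `CC(=O)[N:2]1[N:1](C)[CH2:7][CH2:8][C@:3]1(C)C#N`? The two new bonds close a five-membered ring of two nitrogens and three carbons. Both nitrogens are neutral as drawn, and N2 now bears the acetyl group and C3 as its ring neighbour. C7 and C8 are now ring methylene groups. C3 now bears four different substituents, namely N2, C8, the methyl group and the cyano group, and the drawing gives it one defined configuration.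

Both barriers are electronic energies in the gas phase, counted from the separated molecules, on geometries from B3LYP-D3(BJ)/def2-SVP. This step's numbers are for its exo transition state, which lies above the endo one. The barrier of this step: 14.6 kcal/mol at B3LYP/def2-SVP; 4.7 kcal/mol at B3LYP-D3(BJ)/def2-SVP; the move, -9.9 kcal/mol. Among the 95 steps of its class computed alike the median move is -9.6 kcal/mol; between -10.3 kcal/mol and -8.2 kcal/mol lie eight of ten: this step lies inside that span. The barrier at B3LYP/def2-SVP with the class's median added came within 1.4 kcal/mol of the barrier at B3LYP-D3(BJ)/def2-SVP in eight of ten or more of these steps: allow for as much on a next step of the class. On this step itself 14.6 kcal/mol with the median added gives 5.0 kcal/mol, 0.3 kcal/mol from the 4.7 kcal/mol at B3LYP-D3(BJ)/def2-SVP: within that allowance; without the median added the miss is 9.9 kcal/mol; this step is one of the 95 steps counted. This step's barrier is better taken from ωB97M-V/def2-TZVP, which on the same geometries gives 11.9 kcal/mol.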